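`C/[CH:7]=[C:3](/N)[C:2](N)=[CH2:4]`

One sigma bond has to be made and the pi system has to be rearranged around it: C7-C4 forms, and a ring closes between the two ends of the carbon chain. The starting material `C/[CH:7]=[C:3](/N)[C:2](N)=[CH2:4]` is an open chain of four reacting carbons. C7 carries a methyl group and a hydrogen, C3 and C2 each carry an amino group, and C4 is a terminal methylene end. As drawn, C3-C7 drops to a single bond, C3-C2 rises to a double bond, and C2-C4 drops to a single bond. The product `C[C@H:7]1[CH2:4][C:2](N)=[C:3]1N` holds C7, C4, C2 and C3 in one carbocycle, with both amino groups on the remaining double bond and the methyl group on a carbon that is now a stereocentre. No atom leaves and none is added, so the step is an isomerisation written in full as `C/[CH:7]=[C:3](/N)[C:2](N)=[CH2:4]>>C[C@H:7]1[CH2:4][C:2](N)=[C:3]1N`. At the saddle point the reacting atoms form a ring of four atoms, the same four carbons that change their bonding.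

The structures show which bonds change, and they leave the energies open. How high is the barrier for closing C7-C4? Is the cyclic isomer above or below the open chain in energy? How much does either number move when the same stationary points are evaluated at another level? An energy needs a stated convention: what follows is electronic energy at B3LYP-D3(BJ)/def2-SVP in the gas phase wherever nothing else is named, with each barrier counted from the minimum at the reactant end of the path. The saddle point and the minima on both sides of it were optimised at that level, and every other level enters as a single point on those geometries.

For the ring closure the calculation gives a 44.2 kcal/mol barrier in electronic energy above the minimum at the reactant end of the path at B3LYP-D3(BJ)/def2-SVP in the gas phase. For the change from open chain to ring it gives a 9.4 kcal/mol reaction energy in electronic energy between the minima at the two ends of the path at B3LYP-D3(BJ)/def2-SVP in the gas phase.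

The nearest neighbour by name is the same method with its dispersion term left out. There the calculation gives a 44.1 kcal/mol barrier in electronic energy above the minimum at the reactant end of the path at B3LYP/def2-SVP//B3LYP-D3(BJ)/def2-SVP in the gas phase, and beside it an 8.5 kcal/mol reaction energy in electronic energy between the minima at the two ends of the path at B3LYP/def2-SVP//B3LYP-D3(BJ)/def2-SVP in the gas phase. As for the correction itself, at B3LYP-D3(BJ)/def2-SVP, in electronic energy, the D3(BJ) dispersion term moves the barrier, counted from the minimum at the reactant end of the path, by 0.1 kcal/mol, which counts as about the same.

The next two levels change both the density functional and the basis set. One of them yields a 47.1 kcal/mol barrier in electronic energy above the minimum at the reactant end of the path at M06-2X/def2-TZVP//B3LYP-D3(BJ)/def2-SVP in the gas phase. Measured against the geometry's own level, going from B3LYP-D3(BJ)/def2-SVP to M06-2X/def2-TZVP//B3LYP-D3(BJ)/def2-SVP, in electronic energy in the gas phase, raises the barrier, counted from the minimum at the reactant end of the path, by 2.9 kcal/mol. The two isomers are then separated by an 8.5 kcal/mol reaction energy in electronic energy between the minima at the two ends of the path at M06-2X/def2-TZVP//B3LYP-D3(BJ)/def2-SVP in the gas phase.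

The other level of this pair yields a 45.5 kcal/mol barrier in electronic energy above the minimum at the reactant end of the path at ωB97M-V/def2-TZVP//B3LYP-D3(BJ)/def2-SVP in the gas phase. The calculation places a 7.1 kcal/mol reaction energy in electronic energy between the minima at the two ends of the path at ωB97M-V/def2-TZVP//B3LYP-D3(BJ)/def2-SVP in the gas phase next to it. For the barrier, going from B3LYP-D3(BJ)/def2-SVP to ωB97M-V/def2-TZVP//B3LYP-D3(BJ)/def2-SVP, in electronic energy in the gas phase, raises the barrier, counted from the minimum at the reactant end of the path, by 1.3 kcal/mol.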